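The bonds to be made and broken are read by their atom labels from `[CH3:1][OH:9].COC(C/[CH:8]=[N:4]/C)OC>>[CH2:1]=[O:9].COC(C[CH2:8][NH:4]C)OC`: H1-C8 and H9-N4 form, H1-C1 and O9-H9 break. The step drawn here, read from left to right, is an uncatalysed transfer of two hydrogens from an alcohol to an imine.

Which molecule gives up the two hydrogens? It is methanol, `[CH3:1][OH:9]`. C1 is its carbon and O9 its oxygen. H1 is one of the three hydrogens on C1, and H9 is the one hydrogen on O9. C1 carries two other hydrogens, which stay where they are, and O9 has no substituent beyond C1 and H9. The two hydrogens that go therefore sit on neighbouring atoms of one small molecule.

Which molecule takes them up? It is the imine `COC(C/[CH:8]=[N:4]/C)OC`. Its double bond joins C8 to N4, and these are the two atoms that receive a hydrogen: H1 goes to C8 and H9 goes to N4.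

What sits on those two atoms as drawn? N4 bears a methyl group. C8 bears one hydrogen and a methylene group. That methylene group leads on to an acetal carbon, which carries two methoxy groups and one hydrogen. The acetal carbon and its methoxy groups stand outside the bonds that change.

What do the two molecules become? C1-O9 rises to a double bond, and what remains of the alcohol is formaldehyde, `[CH2:1]=[O:9]`, with C1 still holding its two other hydrogens. C8-N4 drops to a single bond, and the imine has become the secondary amine `COC(C[CH2:8][NH:4]C)OC`. In this amine N4 bears the former H9, the methyl group and C8, while C8 is now a methylene carbon that holds the former H1 and its original hydrogen. The acetal end of the chain is the same on both sides of the reaction.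

How many atoms and bonds are involved? Six atoms carry the whole change: C1, O9, H9, H1, C8 and N4. Two bonds form and two break, and the two bonds between the heavy atoms change their order.

Energies are electronic, at B3LYP-D3(BJ)/def2-SVP in the gas phase, counted from the complex of the two partners; how far a bond has come means the share made of its change in Wiberg bond order between the path's two ends. 32.4 kcal/mol up to the saddle point, +6.6 kcal/mol from end to end of the path. The saddle point has H1-C8 at 1.53 Å (bond order 0.32), H9-N4 at 1.13 Å (bond order 0.62), H1-C1 at 1.28 Å (bond order 0.60) and O9-H9 at 1.39 Å (bond order 0.27). At the saddle point the four forming and breaking bonds have come 51% of their way on the mean; its class, 76 steps computed alike, has a median of 52%, with eight of ten from 49% to 56%: this step lies inside that span. These steps split at their median reaction energy, +3.8 kcal/mol: the less uphill half has its saddle points at a median of 50%, the other half at 54%: in this class the bonds have come less far at the saddle points of the less uphill steps; this step is of the more uphill half. Three classes, computed alike and ordered by their median reaction energies, each with that median and, behind it, the median of how far the bonds have come at its saddle points: a 1,3-dipolar cycloaddition of a nitrile ylide to an imine, 31 steps: -57.1 kcal/mol, 26%; a Wolff rearrangement, 103 steps: -23.2 kcal/mol, 40%; this step's class, 76 steps: +3.8 kcal/mol, 52%. In this step's class the bonds have come within 4 points of the class's median in eight of ten or more of the steps: so much to allow for on a next step of the class; less far the less uphill that next step is. At the more reliable ωB97M-V/def2-TZVP the median reaction energy for the Wolff rearrangement would be about -33 kcal/mol in place of -23.2 kcal/mol.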